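Both reactions start from a five-membered ring that holds one sulfur atom with two oxygens on it, a methyl group on a ring carbon and one carbon-carbon double bond. The two are drawn as `C[Si](C)(C)O[C:7]1=[CH:4][C@@H:8](C)[S:5](=O)(=O)[CH2:9]1>>C[Si](C)(C)O[C:7](/[CH:4]=[CH:8]/C)=[CH2:9].O=[S:5]=O` and `C[C@H:8]1[CH:4]=[C:7](c2ccccc2)[CH2:9][S:5]1(=O)=O>>C/[CH:8]=[CH:4]/[C:7](c1ccccc1)=[CH2:9].O=[S:5]=O`. In each, S5 sits between C8, the carbon with the methyl group, and C9, a methylene carbon. C8-S5 and C9-S5 break, and sulfur dioxide leaves. C8-C4 rises to a double bond, C7-C9 rises to a double bond, and C4-C7 drops to a single bond. An open-chain diene remains.

One group differs: C7 carries trimethylsiloxy in one member and phenyl in the other. C7 keeps that group throughout. Its ring neighbours are C4 and C9, and C9 is an atom that loses a bond to S5. C8 lies one atom beyond C4. The change therefore sits next to C9 and is set apart from C8 by C4. What does the exchange do to the barrier? And at the transition state, what happens at C9-S5 and at C8-S5?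

The barrier comes first. Energies are given in electronic energy at ωB97M-V/def2-TZVP//B3LYP-D3(BJ)/def2-SVP in the gas phase and a barrier is counted from the reactant at its lowest located minimum, unless something else is named. In the calculation, going from the trimethylsiloxy member to the phenyl member raises the barrier in electronic energy above the reactant at its lowest located minimum at ωB97M-V/def2-TZVP//B3LYP-D3(BJ)/def2-SVP in the gas phase by 3.1 kcal/mol, from 29.4 kcal/mol to 32.5 kcal/mol. The pair also comes out of the geometry calculation, where the barrier in electronic energy above the reactant at its lowest located minimum at B3LYP-D3(BJ)/def2-SVP in the gas phase for the trimethylsiloxy member, 15.1 kcal/mol, is lower than that for the phenyl member, 19.7 kcal/mol.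

How far have the breaking bonds come at the transition state? Bond orders are Wiberg bond orders in the IAO basis and charges are IAO charges, at B3LYP-D3(BJ)/def2-SVP. C9 is the carbon next to the group, and the question opens there: the share of its change in bond order that C9-S5 has made at the transition state of the trimethylsiloxy member, 34%, is smaller than that at the transition state of the phenyl member, 44%. Within each member the two breaking bonds can be set side by side: C8-S5 is further along than C9-S5 at the transition state of the trimethylsiloxy member, and C8-S5 is further along than C9-S5 at the transition state of the phenyl member.

What about the other breaking bond and the remaining atoms? The two members are about the same in the share of its change in bond order that C8-S5 has made, the charge on C8 and the charge on S5, all at the transition state. Along the path, the transition state is central in both members.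

Where does each step end, once sulfur dioxide has left? The reaction energy in electronic energy between the separate, relaxed molecules of the two sides at ωB97M-V/def2-TZVP//B3LYP-D3(BJ)/def2-SVP in the gas phase for the phenyl member, 18.5 kcal/mol, is higher than that for the trimethylsiloxy member, 16.6 kcal/mol.

One atom remains, the carbon next to the group. What charge does C9 carry at the transition state? The charge on C9 at the transition state of the phenyl member, -0.36 e, is more positive than that at the transition state of the trimethylsiloxy member, -0.41 e.

Does the barrier go along with the charge on C9 at the transition state?

In this pair the lower barrier in electronic energy above the reactant at its lowest located minimum at ωB97M-V/def2-TZVP//B3LYP-D3(BJ)/def2-SVP in the gas phase goes with the more negative charge on C9 at the transition state.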